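Which bonds change in `C[C@@:9]1([CH:5]=O)[CH:6]=[CH:4][CH:1]=[C:8]1C1CCCC1>>C[C:9]1=[CH:6][CH:4]=[CH:1][C@:8]1(C1CCCC1)[CH:5]=O`, and what is the barrier of this step?

The bond to be made is C5-C8, and the bond to be broken is C5-C9. The step drawn here, read from left to right, is a [1,5]-sigmatropic shift of an acyl group around a cyclopentadiene ring.

The reactant is built on a ring of five carbons: C9, C6, C4, C1 and C8 stand in that order around it, and C8 closes the ring back onto C9. C9 is the one saturated ring atom. It has four carbon neighbours: C6 and C8 in the ring, a methyl group, and C5, the carbon of a formyl group. With these four different substituents, C9 is the stereocentre of the reactant as drawn. The other four ring atoms make up the diene: C6 is doubly bonded to C4, C1 is doubly bonded to C8, and C1-C4 is the single bond between the two double bonds. C6, C4 and C1 each carry one hydrogen. C8 carries a cyclopentyl group in place of a hydrogen. C5 bears its oxygen through a double bond and also bears one hydrogen, and it keeps both through the step.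

C9 and C8 are ring neighbours, so the formyl group exchanges one ring atom for the adjacent one. The double bonds of the ring change with it. C8-C1 drops to a single bond and C4-C6 drops to a single bond. C9-C6 rises to a double bond and C1-C4 rises to a double bond.

The product `C[C:9]1=[CH:6][CH:4]=[CH:1][C@@:8]1([CH:5]=O)C1CCCC1` has its saturated ring atom at C8, which now bears both the cyclopentyl group and the formyl group and is the new stereocentre. C9, still bearing its methyl group, is now a doubly bonded ring atom.

In this class one molecule passes through the saddle point; level, geometries and harmonic frequencies: B3LYP-D3(BJ)/def2-SVP; an ideal gas, 298.15 K, 1 atm; barriers count from the reactant at its lowest located minimum. A Gibbs free energy of activation adds to the electronic barrier the changes in zero-point energy, thermal enthalpy and, times minus the temperature, entropy. 13.8 kcal/mol in electronic energy, 13.5 kcal/mol in free energy: a correction of -0.3 kcal/mol. Four in five of 145 counted reactions of the class show a correction from -1.4 kcal/mol to +0.1 kcal/mol, median -0.6 kcal/mol; here it lies inside that range. Among these reactions a correction of -0.6 kcal/mol brought the electronic barrier to the one in free energy, within a margin of 0.8 kcal/mol, in at least four cases in five. Here: 13.8 kcal/mol less 0.6 kcal/mol leaves 13.2 kcal/mol, against 13.5 kcal/mol computed: 0.3 kcal/mol apart, inside the margin.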